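On seeing `[CH2:2]=[C:8](N)[C:6]1(C)N[C:3]1(C)[CH3:7]` and `[CH2:7]=[C:3](C)N/[C:6](C)=[C:8](/[CH3:2])N`, the forecaster thought of a cyclic hydrogen shift tied to the cleavage of a carbon-carbon bond. The drawn structures set the frame. H7 sits on the methyl carbon C7, which is bonded to C3. C3 and C6 share a three-membered ring with a nitrogen atom. C6 carries C8, and C8 bears an amino group and the terminal methylene carbon C2. In the product the former H7 stands on C2 and the three-membered ring is open. In the labelled reaction `C[C:6]1([C:8](N)=[CH2:2])N[C:3]1(C)[CH3:7]>>C/[C:6](N[C:3](C)=[CH2:7])=[C:8](/N)[CH3:2]`, C2-H7 forms, C7-H7 breaks and C6-C3 breaks. C3-C7 rises to a double bond, C6-C8 rises to a double bond, and C2-C8 drops to a single bond. The reacting atoms form a ring of six at the transition state.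

The forecaster reasoned that opening the small ring would release energy already on the way to the saddle point. It reasoned that the amino group on C8 should make C2 a willing acceptor of the hydrogen, and that the ring nitrogen should support the double bond growing at C3. The methyl groups on C3 were expected to help as well. Against this, the forecaster argued that the loop of reacting atoms would be awkward to reach, since part of it is tied into the small ring. Weighing the two sides, the forecaster concluded that the climb should be easier than in an open chain. The forecaster pictured a roughly synchronous event, so the ring bond should be strongly stretched and the bond from C7 to H7 lengthened in proportion. The saddle point was expected to be central.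

The geometry comes first. At the outset the optimised structure has a C7-H7 distance of 1.10 Å at the reactant end of the path and a C6-C3 distance of 1.50 Å. The saddle point, marked by a single imaginary frequency of 1073i cm-1, shows a C7-H7 distance of 1.68 Å at the transition state. On this bond to hydrogen, the forecast of 1.38 Å for C7-H7 came out 0.30 Å too short. The other side of the transfer can be set beside it: C7-H7 at the transition state, 1.68 Å, is longer than C2-H7, 1.29 Å. The ring bond is the next question, and the computed structure has a C6-C3 distance of 1.76 Å at the transition state. The forecast of 2.15 Å for C6-C3 came out 0.39 Å too long.

How far each bond has come is a matter of bond orders; by bond order is meant the Wiberg bond order in the IAO basis, by charge the IAO charge, at B3LYP-D3(BJ)/def2-SVP. For the two bonds to hydrogen, C7-H7 stands at 66% of its change in bond order at the transition state, and C2-H7 stands at 62% of its change in bond order. For the ring bond, C6-C3 stands at 41% of its change in bond order. It thus lags behind the bonds to hydrogen, and the event is less synchronous than the forecaster pictured. Over all of them, the three forming and breaking bonds have made 56% of their change in bond order on average. As to the place of the saddle point on the path, the blind forecast that the transition state would be central holds: the saddle point is central. The motion at that point can be divided among the bonds: C7-H7 makes up 59% of the stretching of the three forming and breaking bonds in the imaginary mode, C2-H7 makes up 39% of the stretching of the three forming and breaking bonds in the imaginary mode, and C6-C3 makes up 2% of the stretching of the three forming and breaking bonds in the imaginary mode. In the calculation the path runs in one stage.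

The energies remain, and a convention is needed for them: energies are given in electronic energy at ωB97M-V/def2-TZVP//B3LYP-D3(BJ)/def2-SVP in the gas phase, unless something else is named, and a barrier is counted from the minimum at the reactant end of the path. Between reactant and product the calculation finds a reaction energy in electronic energy between the minima at the two ends of the path at ωB97M-V/def2-TZVP//B3LYP-D3(BJ)/def2-SVP in the gas phase that comes to -6.9 kcal/mol. The climb to the saddle point comes out as a barrier in electronic energy above the minimum at the reactant end of the path at ωB97M-V/def2-TZVP//B3LYP-D3(BJ)/def2-SVP in the gas phase that comes to 59.9 kcal/mol. Regarding that height, the blind forecast of 38.0 kcal/mol for the barrier in electronic energy above the minimum at the reactant end of the path at ωB97M-V/def2-TZVP//B3LYP-D3(BJ)/def2-SVP in the gas phase came out 21.9 kcal/mol too low.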